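Which atoms of the two molecules join in this step, and what does the calculation give for the step and for its class? In the step as drawn, `C[c:6]1[n:2][n:3][cH:9][n:11][n:4]1.COC[C:7](C)=[CH2:1]>>COC[C@:7]1(C)[C@@H:9]2[N:3]=[N:2][C@@:6](C)([N:4]=[N:11]2)[CH2:1]1`, a methyl group sits on C6 and a hydrogen on C9, two substituents, a methyl group and a methoxymethyl group, stand on the alkene carbon C7, and C1 is a methylene end. The step drawn here, read from left to right, is a Diels-Alder reaction of an azine with an alkene. The azine `C[c:6]1[n:2][n:3][cH:9][n:11][n:4]1` is a ring of six atoms, four nitrogens and two carbons. Its partner `[CH2:1]=[C:7](C)COC` is an alkene whose side chain is a methyl ether. The right-hand side is one bridged bicyclic molecule, `COC[C@@:7]1(C)[CH2:1][C@:6]2(C)[N:4]=[N:11][C@H:9]1[N:3]=[N:2]2`. On that side two bonds are new: C6-C1 forms at the methylene end, and C9-C7 forms at the substituted alkene carbon. C1-C7 drops to a single bond. C6-N2, C6-N4, N3-C9 and N11-C9 drop to a single bond, and N2-N3 and N4-N11 rise to a double bond. C6 and C9 are now the bridgeheads, linked by these two nitrogen bridges and by the two-carbon bridge. C7 now has four carbon neighbours. The product is drawn with a defined configuration at C6, C7 and C9.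

Reaction energies are differences between the separate, relaxed molecules of the two sides; only the level of the energy changes: the geometries are those of B3LYP-D3(BJ)/def2-SVP; the energies are electronic, in the gas phase. From B3LYP-D3(BJ)/def2-SVP to B3LYP-D3(BJ)/def2-TZVP this step's reaction energy goes from -23.6 kcal/mol to -17.4 kcal/mol: the reaction energy shifts by +6.2 kcal/mol. Over 586 counted steps of this class, the shift has its median at +6.0 kcal/mol; +5.1 kcal/mol to +7.5 kcal/mol holds eight of ten; this step, one of those counted, lies inside that span. As to a further step of the class, the reaction energy at B3LYP-D3(BJ)/def2-TZVP is estimated as the one at B3LYP-D3(BJ)/def2-SVP plus 6.0 kcal/mol, allowing 1.5 kcal/mol, that span's farthest reach from its median; it is the shift's spread that the margin measures: how near either level comes to the true value is another matter. For this step the rule yields -23.6 kcal/mol plus 6.0 kcal/mol, that is -17.6 kcal/mol; the calculation at B3LYP-D3(BJ)/def2-TZVP has -17.4 kcal/mol; the difference, 0.2 kcal/mol, is inside the margin. This step's reaction energy is better taken from ωB97M-V/def2-TZVP, which on the same geometries gives -26.8 kcal/mol.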